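Start with the groups on the reacting atoms, which can be read straight off the drawing: `O=[C:7]=[CH:8]F.Clc1ccccc1[CH:9]=[O:6]>>O=[C:7]1[C@H:8](F)[C@H:9](c2ccccc2Cl)[O:6]1`. As drawn, from left to right, this step is a [2+2] cycloaddition of a ketene with a carbonyl compound to a beta-lactone.

The ketene is a small molecule with a two-carbon chain. C7 is the central atom of its cumulated system, with one double bond to the unlabelled oxygen and another to C8, and it carries no hydrogen and no further group. C8 is the end carbon and carries one fluorine and one hydrogen. The carbonyl partner is an aromatic aldehyde. C9 is the aldehyde carbon: it carries one hydrogen and a benzene ring, and it has a double bond to O6. O6 is bonded to C9 alone. The chlorine stands on the ring carbon next to the one joined to C9, the ortho position. The fluorine therefore stands directly on a reacting atom, while the chlorine stands on the aromatic ring.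

Two bonds form, and each joins one molecule to the other. C8-C9 forms between the fluorine-bearing ketene carbon and the aldehyde carbon. C7-O6 forms between the central ketene carbon and the aldehyde oxygen. C8-C7 drops to a single bond, and C9-O6 drops to a single bond.

What is new in the product is a four-membered ring of three carbons and one oxygen. In it, C7 bears the unlabelled oxygen as a carbonyl group, and O6 links C7 to C9. C8 bears fluorine and hydrogen, C9 bears hydrogen and the chlorinated aromatic ring, and both are drawn as stereocentres.

Both barriers count from the separated molecules, at B3LYP-D3(BJ)/def2-SVP in the gas phase, with geometries and harmonic frequencies of that level; in this class two molecules meet at the saddle point. Zero-point energy is what a molecule's vibrations keep at absolute zero; a barrier takes in its change from starting point to saddle point. The barrier goes from 6.5 kcal/mol in electronic energy to 7.9 kcal/mol with zero-point energy: by +1.4 kcal/mol. In the 380 reactions counted for this class the median correction is +1.6 kcal/mol, four in five from +1.2 kcal/mol to +1.9 kcal/mol. Adding 1.6 kcal/mol to the electronic barrier of each of these reactions gave the one with zero-point energy to within 0.4 kcal/mol in at least four cases in five: the margin to keep. This reaction's own sum, 8.1 kcal/mol, misses the computed 7.9 kcal/mol by 0.2 kcal/mol: inside the margin.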